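Exam question: for the reaction `N#Cc1cccc([N:3]=[N+:2]=[N-:4])c1.C1CC1[C:9]#[CH:5]>>N#Cc1cccc(-[n:3]2[n:2][n:4][cH:5][c:9]2C2CC2)c1`, which bonds change, where does the transition state lie, and how high is the barrier?

N3 is the azide nitrogen that carries the benzene ring. That ring also holds a cyano group, meta to the azide, two ring bonds away from the carbon that bears N3. N2 is the middle nitrogen of the azide and bears the formal positive charge. N4 is the outer nitrogen, bears the formal negative charge and has no other substituent. On the alkyne, C9 carries the cyclopropyl ring and C5 carries the hydrogen. Two bonds form, N3-C9 and N4-C5. No bond is drawn as breaking, and every atom of both reactants reappears in the product. The drawn product holds a five-membered ring. Its members are N3, N2, N4, C5 and C9, with the benzene ring on N3 and the cyclopropyl ring on C9, and these two substituted atoms are neighbours in it.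

The step drawn here, read from left to right, is a 1,3-dipolar cycloaddition of an azide to an alkyne.

Energies come next, and the terms for them need fixing. Unless something else is named, barriers are counted from the complex of the two partners and given in electronic energy, in the gas phase, at B3LYP-D3(BJ)/def2-SVP. On the bonds, the charges are IAO charges and the bond orders are of Wiberg's kind, in the IAO basis.

How high is the barrier? The calculation gives a barrier of 19.8 kcal/mol at B3LYP-D3(BJ)/def2-SVP in the gas phase, in electronic energy, above the complex of the two partners. Right beside it stands a barrier of 24.8 kcal/mol at ωB97M-V/def2-TZVP//B3LYP-D3(BJ)/def2-SVP in the gas phase, in electronic energy, above the complex of the two partners.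

Where on the path does the transition state lie? The transition state is reached at 27% of the stretch of the path in which the bonds change. Early or late is judged here by the bond orders: on average the two forming bonds have come 22% of their way at the transition state (early under 40%, late over 60%), which makes it early; the place on the way, in per cent of the stretch, is a second measure.

The two new bonds, N3-C9 and N4-C5, are the ones to look at next, and at 52% of the stretch of the path in which the bonds change, the electronic energy at B3LYP-D3(BJ)/def2-SVP in the gas phase is 8.2 kcal/mol above the complex of the two partners, with N3-C9 at 2.13 Å (bond order 0.49), N4-C5 at 1.68 Å (0.82).

Do N3-C9 and N4-C5 change together, or one after the other? Along the path N3-C9 lags behind N4-C5. N4-C5 has made half of its change by 44% of the stretch of the path in which the bonds change, and N3-C9 has made half of its change by 61% of that stretch.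

The same two bonds, N3-C9 and N4-C5, are the ones to look at once more, and at 98% of the stretch of the path in which the bonds change, the electronic energy at B3LYP-D3(BJ)/def2-SVP in the gas phase is 45.8 kcal/mol below the complex of the two partners, with N3-C9 at 1.50 Å (bond order 1.11), N4-C5 at 1.38 Å (1.29).

The path goes on beyond the point at 98% of that stretch: the energy there is still 17.0 kcal/mol above the minimum at the product end of the path. The computed step has a -62.8 kcal/mol reaction energy at B3LYP-D3(BJ)/def2-SVP in the gas phase, in electronic energy, between the minima at the two ends of the path.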